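`CC(=O)[N-:1]/[N+:4](C)=[N:3]/C.C=CC[CH:6]=[CH2:5]>>C=CC[C@@H:6]1[N:1](C(C)=O)[N:4](C)[N:3](C)[CH2:5]1`

`C/[N:3]=[N+:4](\C)[N-:1]C(=O)C(F)(F)F.C=CC[CH:6]=[CH2:5]>>C=CC[C@H:6]1[N:1](C(=O)C(F)(F)F)[N:4](C)[N:3](C)[CH2:5]1`

Taken from left to right as drawn, each of the two reactions is a 1,3-dipolar cycloaddition of an azimine to an alkene.

The acetyl member and the trifluoroacetyl member differ in one group: the acyl group on N1, whose terminal carbon carries three hydrogen atoms in the acetyl member and three fluorine atoms in the trifluoroacetyl member. The left-hand side of each reaction holds two molecules. One is an open chain of three nitrogen atoms, N1, N4 and N3, with a methyl group on N4 and a methyl group on N3. N3 and N4 are joined by a double bond, N4 bears a formal positive charge, and N1 bears a formal negative charge. The other molecule is a chain of five carbon atoms with a double bond at each end. One of these double bonds is C5-C6, where C5 is a methylene end and C6 carries an allyl group. The right-hand side of each reaction holds one molecule, built on a ring of five atoms: N1, N4, N3, C5 and C6. It carries no formal charges. In both members, N3-C5 and N1-C6 are new bonds, N3-N4 drops to a single bond, and C5-C6 drops to a single bond. The changed group stands on N1 on each side, directly on an atom whose bonds change. The fluorine atoms of the trifluoroacetyl member sit further off, on the carbon next to the carbonyl carbon.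

Lower means further towards the negative; at 1.0 kcal/mol or less apart, two reaction energies are too close to call; reactants and products keep their gas-phase structures, and the solvent model is applied to these in a single-point calculation; the four reaction energies are electronic energies, computed at B3LYP-D3(BJ)/def2-SVP; both reaction energies are defined alike: the difference between the separate, relaxed molecules of the two sides, with the left-hand side subtracted.

In the gas phase the acetyl member shows a reaction energy of -52.2 kcal/mol, the trifluoroacetyl member one of -44.7 kcal/mol; the acetyl member's reaction energy is the lower of the two, by 7.5 kcal/mol.

The acetyl member's reaction energy in a conductor-like polarizable continuum model of toluene amounts to -49.1 kcal/mol, the trifluoroacetyl member's to -41.1 kcal/mol: the acetyl member is lower in reaction energy by 8.0 kcal/mol.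

On paper, the trifluoroacetyl member's reaction forwards and the acetyl member's backwards add up to an exchange, whose energy is the trifluoroacetyl member's reaction energy less the acetyl member's.

As the medium changes, the acetyl member's reaction energy shifts by +3.1 kcal/mol, the trifluoroacetyl member's by +3.6 kcal/mol; the difference between the two changes by 0.5 kcal/mol, from +7.5 kcal/mol to +8.0 kcal/mol.

For this class the count runs over 300 pairs, which draw on 222 reactions: by size, reaction energies shift by 3.3 kcal/mol in the median and differences change by 0.5 kcal/mol; eight in ten differences change by no more than 0.9 kcal/mol; a lower member can be named in the gas phase in 235 pairs: in the conductor-like model of toluene the same member is lower in 218, the other in none, and the call is too close in 17; this pair is one of the pairs counted for the class.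

Looking ahead to the next pair of this class, take the difference as it stands in the gas phase and use that value in the conductor-like model of toluene: eight pairs out of ten stay within 0.9 kcal/mol; the lower member stays the lower in 218 of 235 pairs that can be ranked; one reaction energy alone shifts by 3.3 kcal/mol in the median, at least double the 0.5 kcal/mol of a difference; whether the continuum model is right in itself, these counts do not say.

In this pair the difference changes by 0.5 kcal/mol, within the rule's 0.9 kcal/mol; the acetyl member stays the lower member, in the gas phase and in the conductor-like model of toluene.

How often such an estimate holds was counted on some computed cases of the class; for further cases it may hold less often.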